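I begin with what the forecaster could see: the structures, the bonds that change, the level and the medium. No number of the calculation reached it. Here is the step as drawn: `C=C/[CH:6]=[N+:2](\C)[CH2-:7].CCOC(=O)[C:1]#[CH:9]>>C=C[C@H:6]1[N:2](C)[CH2:7][C:1](C(=O)OCC)=[CH:9]1`. As drawn, from left to right, this step is a 1,3-dipolar cycloaddition of an azomethine ylide to an alkyne. Partner A is `C=C/[CH:6]=[N+:2](/[CH2-:7])C`, which bears N2, C6 and C7, and partner B is `[CH:9]#[C:1]C(=O)OCC`, which bears C1 and C9.

I read the drawing first. In partner A, N2 stands between C6 and C7, and C6 carries the vinyl group. In partner B, C1 carries the ester group and C9 is the terminal carbon. Two bonds form, C6-C9 and C7-C1. The atoms C6, N2, C7, C1 and C9 close a ring of five atoms in the product, the C6-N2 double bond becomes a single bond, and C1 and C9 end up joined by a double bond.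

Now the forecast. The forecaster reasoned that partner A would be an electron-rich dipole. It reasoned that the ester on C1 would lower the acceptor orbital of the alkyne. It expected C9 to be the electrophilic end. It thought C1 the less electrophilic alkyne carbon. The forecaster judged that such a match should give a low barrier. It expected attack at C9 to lead, which should leave C6-C9 the shorter forming bond and C7-C1 the longer one. The forecaster expected a strongly exothermic ring closure. It concluded that the transition state would be early.

Now the calculation. The path runs in one stage. The saddle point has a single imaginary frequency of 232i cm-1. I go to the forming bonds. The optimised structure has C6-C9 at 2.36 Å at the transition state. The forecast of 2.25 Å for C6-C9 turned out 0.11 Å too short, which counts as a hit. The same structure holds C7-C1 at 2.56 Å. The forecast of 2.55 Å for C7-C1 turned out 0.01 Å too short, which counts as a hit. For scale I take the finished ring, with C6-C9 at 1.51 Å at the product end of the path and C7-C1 at 1.51 Å.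

That settles the geometry. I move on to the energies. Unless the sentence names something else, read every energy as electronic energy at ωB97M-V/def2-TZVP on geometries from B3LYP-D3(BJ)/def2-SVP in the gas phase and every barrier as measured from the separated molecules. The frontier orbitals come up next. The gap from the HOMO of partner B to the LUMO of partner A at B3LYP-D3(BJ)/def2-SVP, 6.9 eV, is larger than the gap from the HOMO of partner A to the LUMO of partner B at B3LYP-D3(BJ)/def2-SVP, 2.8 eV. The whole step carries a reaction energy of -90.4 kcal/mol at ωB97M-V/def2-TZVP//B3LYP-D3(BJ)/def2-SVP in the gas phase, in electronic energy, between the separate, relaxed molecules of the two sides.

What does it cost to reach the saddle point? Bending each partner into its saddle-point shape takes energy. The electronic distortion energy of partner A at B3LYP-D3(BJ)/def2-SVP in the gas phase, 4.6 kcal/mol, and that of partner B, 4.1 kcal/mol, are about the same. Against that stands an electronic interaction energy of -17.6 kcal/mol between the two distorted partners at the transition state at B3LYP-D3(BJ)/def2-SVP in the gas phase.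

I take the two starting points in turn. The calculation puts a barrier of 1.2 kcal/mol at ωB97M-V/def2-TZVP//B3LYP-D3(BJ)/def2-SVP in the gas phase, in electronic energy, above the complex of the two partners on the saddle point. From the other starting point it has a barrier of -6.8 kcal/mol at ωB97M-V/def2-TZVP//B3LYP-D3(BJ)/def2-SVP in the gas phase, in electronic energy, above the separated molecules. The blind forecast of 6.0 kcal/mol for the barrier in electronic energy above the separated molecules at ωB97M-V/def2-TZVP//B3LYP-D3(BJ)/def2-SVP in the gas phase turned out 12.8 kcal/mol too high. The minus sign means that the saddle point lies below the separated molecules, which first bind to a complex 8.0 kcal/mol below them.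

I need bond orders now. Bond orders are Wiberg bond orders in the IAO basis and charges are IAO charges, at B3LYP-D3(BJ)/def2-SVP. The saddle point carries a bond order of 0.24 for C6-C9 at the transition state and a bond order of 0.15 for C7-C1. The bonds already present stand with a bond order of 1.25 for C6-N2, a bond order of 2.58 for C9-C1 and a bond order of 1.40 for N2-C7.

Charge is the next thing to check. Partner A has given up 0.22 e of charge at the transition state, and partner B has taken up 0.22 e of charge at the transition state.

The motion at the saddle point splits up next. C6-C9 makes up 64% of the stretching of the two forming bonds in the imaginary mode, and C7-C1 makes up 36% of the stretching of the two forming bonds in the imaginary mode.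

How far has each forming bond come? C6-C9 has made 19% of its change in bond order at the transition state, and C7-C1 has made 12% of its change in bond order. On average the two forming bonds stand at 16% of their change in bond order. The pair has a synchronicity of 0.78 at the transition state. The blind forecast that the transition state would be early holds: this is an early transition state.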